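Two structures, one arrow: `C/[N+:7]([CH2-:6])=[CH:2]/[C:1](C)=O.C/[CH:3]=[CH:5]/OC(F)(F)F>>C[N:7]1[CH2:6][C@@H:5](OC(F)(F)F)[C@H:3](C)[C@H:2]1[C:1](C)=O`. The forecaster reasoned that the acetyl group on C2 would pull electron density away from that end of the dipole. The step drawn here, read from left to right, is a 1,3-dipolar cycloaddition of an azomethine ylide to an alkene. Partner A is `[CH2-:6]/[N+:7](C)=[CH:2]\[C:1](C)=O`, which bears C1, C2, C6 and N7, and partner B is `C/[CH:3]=[CH:5]/OC(F)(F)F`, which bears C3 and C5.

I read the drawing for myself before I go on. N7 carries a methyl group. C2 carries the acetyl group, and C6 is a methylene end. On the alkene, C3 carries a methyl group. C5 carries an oxygen, and that oxygen carries a trifluoromethyl group. Two bonds must form: C2-C3 and C6-C5. The product is a five-membered ring. I commit to that much.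

Now I follow the forecast through. The forecaster judged, probably mistakenly, that C2 would be the electrophilic end and C6 the nucleophilic end; in an acyl-stabilised ylide like this one, the enolate-like C2 is usually the nucleophilic end and the iminium-like C6 the electrophilic end. It reasoned that the oxygen on C5 should push density toward C3. It assumed that the trifluoromethyl group would weaken that push. The forecaster concluded that the polarization would be moderate but real. It expected C3 to reach toward C2. It expected C2-C3 to be noticeably shorter than C6-C5 at the transition state. The forecaster thought that an ylide of this kind would be quite reactive. It argued that bringing two molecules together should carry an entropic price in free energy. The forecaster judged that the barrier would come from weighing these two things. It pictured bond lengths that would still be long against the final single bonds. The forecaster concluded that the transition state would be early.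

That is the forecast I carry with me. Now I turn to the calculation, one question at a time.

How many stages does the path have? The path has a single stage.

So I go to the saddle point and measure. I start with the bond at the acetyl end. The optimised structure has C2-C3 at 2.50 Å at the transition state. The forecast of 2.20 Å for C2-C3 proved 0.30 Å too short.

I move to the methylene end of the dipole. There the optimised structure has C6-C5 at 2.23 Å. The forecast of 2.50 Å for C6-C5 proved 0.27 Å too long.

I want the end point for scale. The product has C2-C3 at 1.58 Å at the product end of the path and C6-C5 at 1.54 Å.

Lengths alone are a poor ruler, so I switch to bond orders. I need one definition now. By bond order is meant the Wiberg bond order in the IAO basis, by charge the IAO charge, at B3LYP-D3(BJ)/def2-SVP.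

How far have the two new bonds come? I read a C2-C3 bond order of 0.24 at the transition state and a C6-C5 bond order of 0.34. I also check three neighbouring bonds and read a C3-C5 bond order of 1.55, a C2-C1 bond order of 1.15 and a C6-N7 bond order of 1.36. C2-C3 stands at 25% of its change in bond order, and C6-C5 stands at 35% of its change in bond order. On average the two forming bonds stand at 30% of their change in bond order. The calculation adds a synchronicity of 0.84 at the transition state. The blind forecast that the transition state would be early holds: the transition state is early.

Geometry is done. Now the energies. Unless something else is named, an energy here is a free energy (harmonic, 1 M) at ωB97M-V/def2-TZVP on geometries from B3LYP-D3(BJ)/def2-SVP in the gas phase and a barrier is counted from the separated molecules. The transition state computed for this step is the endo one; the exo one lies lower in energy. Endo and exo go by the alkene's methyl group here, and not by its ether group.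

I begin with the whole step, from one side of the arrow to the other. For it I note a reaction energy that comes to -42.6 kcal/mol in free energy (harmonic, 1 M) between the separate, relaxed molecules of the two sides at ωB97M-V/def2-TZVP//B3LYP-D3(BJ)/def2-SVP in the gas phase.

What does the saddle point cost, partner by partner? The 10.5 kcal/mol of electronic energy to distort partner A, the 11.1 kcal/mol of electronic energy to distort partner B and the electronic interaction energy of -17.1 kcal/mol between them add up to the barrier of 4.5 kcal/mol in electronic energy above the separated molecules at B3LYP-D3(BJ)/def2-SVP in the gas phase.

One height remains, and it is the one I came for. The calculation arrives at a barrier of 20.5 kcal/mol in free energy (harmonic, 1 M) above the separated molecules at ωB97M-V/def2-TZVP//B3LYP-D3(BJ)/def2-SVP in the gas phase. The blind forecast of 22.0 kcal/mol for the barrier in free energy (harmonic, 1 M) above the separated molecules at ωB97M-V/def2-TZVP//B3LYP-D3(BJ)/def2-SVP in the gas phase proved 1.5 kcal/mol too high, which counts as a hit.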